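Look at the sulfur first: in `C[S@:1](=[O:7])[C:5]1([CH2:8]c2ccccc2)CCC1`, S1 carries a methyl group and the oxygen O7, and its third bond runs to C5. S1 is a stereocentre as drawn. The molecule also holds a four-membered all-carbon ring. C5 is a ring member with no hydrogen on it, and its fourth bond goes to C8. C8 is a methylene carbon with a phenyl group on it, and H8 is one of its two hydrogens. Drawn in full, the step is `C[S@:1](=[O:7])[C:5]1([CH2:8]c2ccccc2)CCC1>>C[S:1][OH:7].c1ccc([CH:8]=[C:5]2CCC2)cc1`.

The step drawn here, read from left to right, is a sulfoxide syn elimination.

Now the bonds. O7 takes H8 from C8: H8-O7 forms and H8-C8 breaks. C5-S1 breaks in the same step, and the molecule comes apart in two. Note that the sulfur-oxygen link is drawn double on the left and single on the right. In the alkene product, C8-C5 rises to a double bond; C5 now bears C8 and its two ring neighbours, and C8 bears the phenyl group and one hydrogen. In the small product, S1 bears the methyl group and O7, and O7 bears the former H8.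

The geometries come from B3LYP-D3(BJ)/def2-SVP; the barriers, electronic energies in the gas phase, count from the reactant at its lowest located minimum. Between B3LYP-D3(BJ)/def2-SVP and ωB97M-V/def2-TZVP this step's barrier moves by +11.3 kcal/mol: from 23.8 kcal/mol to 35.1 kcal/mol. In its class the 121 steps computed alike have a median move of +12.1 kcal/mol; eight of ten moves range from +10.0 kcal/mol to +14.5 kcal/mol: this step lies inside that span. Take the barrier at B3LYP-D3(BJ)/def2-SVP of a next step computed alike and add the median of its class; the barrier at ωB97M-V/def2-TZVP should lie within 2.4 kcal/mol of that: of the steps counted, eight of ten or more bear that out. Taken as it is, this step's barrier at B3LYP-D3(BJ)/def2-SVP misses the one at ωB97M-V/def2-TZVP by 11.3 kcal/mol; the sum comes to 35.9 kcal/mol with the median, 0.8 kcal/mol away: within the allowance. The 121 steps counted include this step.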